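The bonds to be made and broken stand in `Clc1cc[n:5]cc1.FC(F)(F)[C:4](=[O:8])[O:9][OH:7]>>Clc1cc[n+:5]([O-:7])cc1.FC(F)(F)[C:4]([OH:8])=[O:9]`: N5-O7 and H7-O8 form, while O7-H7 and O7-O9 break. The step drawn here, read from left to right, is an oxidation of a pyridine at nitrogen to its N-oxide by a peracid. The reactant side holds two molecules. The structure `Clc1cc[n:5]cc1` is a pyridine: a six-membered ring with one nitrogen, and a chlorine on the ring carbon opposite that nitrogen. The ring nitrogen is N5, which carries no substituent and no formal charge on this side. Its partner, `[O:8]=[C:4]([O:9][OH:7])C(F)(F)F`, is trifluoroperacetic acid, a peracid in which the trifluoromethyl group stands on the carbonyl carbon C4. C4 is double-bonded to O8 and single-bonded to O9, and a peroxide chain runs from O9 to O7, which carries H7. The product side holds two molecules as well. The structure `[O-:7][n+:5]1ccc(Cl)cc1` is the N-oxide of the chloropyridine: the new N5-O7 bond joins a formal positive charge on N5 to a formal negative charge on O7, and O7 carries neither H7 nor O9 on this side. The charges cancel within the molecule, which is neutral overall. The structure `[O:9]=[C:4]([OH:8])C(F)(F)F` is trifluoroacetic acid, in which the former H7 is bonded to O8, a hydroxyl oxygen on this side. C4-O8 drops to a single bond, and O9-C4 rises to a double bond. O7 ends in the N-oxide and O9 in the acid. Geometries, harmonic frequencies and energies are all computed at B3LYP-D3(BJ)/def2-SVP in the gas phase; in this class two molecules become two others; both reaction energies are taken between the separate, relaxed molecules of the two sides, the reactant side's energy being taken off the product side's. This step's reaction energy: -27.8 kcal/mol in electronic energy, -27.1 kcal/mol with zero-point energy; the correction is +0.7 kcal/mol. The correction is a change in zero-point energy, the energy that every vibration keeps even at absolute zero: the product side's zero-point energy less the reactant side's. Across all classes, over 2,488 computed steps in which two molecules become two others (none larger than 24 non-hydrogen atoms), +1.2 kcal/mol is the median correction, and from -0.2 kcal/mol to +1.8 kcal/mol lie four in five; without a class to go by, the rule by the count of molecules gives the estimate: the electronic reaction energy itself, with a margin of 1.8 kcal/mol. A step run backwards has the opposite correction, though, so that estimate holds only for steps like those counted. Narrowed to this class (58 counted steps) the median correction is +0.6 kcal/mol and four in five fall between +0.5 kcal/mol and +0.7 kcal/mol; this step's own correction lies at the upper end of that range. On a further step of the class the estimate of the reaction energy with zero-point energy is its electronic reaction energy plus 0.6 kcal/mol, with a margin of 0.1 kcal/mol (how far that range reaches from its median: at least four in five of the counted steps stay within that margin); both margins are on the correction between the two kinds of energy, neither on the level's own error. This step by the count of molecules: -27.8 kcal/mol unchanged, against -27.1 kcal/mol from the calculation, a gap of 0.7 kcal/mol, inside the count's margin of 1.8 kcal/mol. Worked with the class's median, -27.8 kcal/mol plus 0.6 kcal/mol comes to -27.2 kcal/mol, which lies 0.1 kcal/mol from the computed -27.1 kcal/mol, inside the class's margin of 0.1 kcal/mol; of the two the class's rule lands nearer.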